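`[CH2:5]1[CH2:6][CH2:7][CH2:4][CH:2]([S:3](=O)(=O)n2ccc3c2cccc3N(C)C)[CH2:1]1`

We begin with the groups that sit next to the moving part. Ring carbon C2 carries sulfur S3, and S3 holds its oxygens and the nitrogen of an indole. On the benzene side of that indole, at the carbon beside the ring fusion, sits a dimethylamino group, several bonds away from C2. Here is the whole molecule on the board:

`[CH2:5]1[CH2:6][CH2:7][CH2:4][CH:2]([S:3](=O)(=O)n2ccc3c2cccc3N(C)C)[CH2:1]1`

We trace the moving part with the chalk, from C2 through C4, C7, C6 and C5 to C1, and back to C2. No bond forms or breaks: this is a cyclohexane ring leaving its chair. In the chair, S3 on C2 is equatorial. The origin of energies and structures is OrbMol v2 (a neural network potential). A chair stands at the start and a boat-like form at the end. The step ends short of the other chair, which was not calculated.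

The forecaster began from the bare ring and reasoned that leaving the chair meant passing a strained geometry, with ring atoms coming toward one plane and several torsions eclipsing. Beyond that point the forecaster placed a twist-boat, still paying for some eclipsing and flagpole crowding. The sulfonyl group began in its comfortable position, and S3, on its long bond, seemed well clear of the ring hydrogens, with the oxygens and the aromatic system free to turn about the C2-S3 bond. In the flexible form, the forecaster reasoned, C2 could hold the substituent at a site neither truly axial nor truly equatorial, which made any added penalty look tiny, and a lost dispersion contact between the aromatic system and the ring could offset any relief. The dimethylamino group lay too remote to matter, and the pull of the sulfonyl group on C2 did little to the torsions. The forecaster therefore committed to values near those of the parent ring, nudged slightly upward.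

Now we set that reasoning aside and write the calculated profile next to it on the board. Values are gas-phase electronic energy, measured from the starting form. For the climb out of the chair, we read off a barrier of 10.6 kcal/mol. The path started from one starting conformer. For the barrier the guess stood at 10.8 kcal/mol, 0.2 kcal/mol too high. We move our finger along the profile to its last point. Counted from the start, the final form is 6.7 kcal/mol higher. For end minus start the guess stood at 6.0 kcal/mol, 0.7 kcal/mol too low. Next we look at the ring itself, the same atoms from C2 round to C1, at each of the points we have marked. At the top of the barrier the ring's puckering amplitude comes to 0.58 Å; it is 0.58 Å in the chair and 0.73 Å in the boat-like form. To complete the profile on the board, we add 3.9 kcal/mol for the reverse step. We finish by noting where these numbers come from. The potential was built to copy ωB97M-V in def2-TZVPD.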